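`COC(=O)C[NH2+:1][BH3-:7].COC[N:9]=[CH2:5]`

Notes to self on this step, structures first. N1 carries a methylene that leads to the ester group, plus two hydrogens and the boron, and it has the formal plus charge. B7 sits right next to it with three hydrogens and the formal minus charge. On the other molecule, N9 bears a methoxymethyl group and is double-bonded to C5, a methylene end.

The step as drawn: `COC(=O)C[NH2+:1][BH3-:7].COC[N:9]=[CH2:5]>>COC(=O)C[NH:1][BH2:7].COC[NH:9][CH3:5]`

As drawn, from left to right, this step is a transfer of two hydrogens from an amine borane to an imine.

Partner A is `[BH3-:7][NH2+:1]CC(=O)OC`, which bears H1, N1, H7 and B7, and partner B is `[CH2:5]=[N:9]COC`, which bears C5 and N9.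

Bookkeeping from the drawing: two bonds form, H1-N9 and H7-C5, and two break, H1-N1 and B7-H7. C5-N9 drops to a single bond. H1 starts on nitrogen and H7 starts on boron, and the two end up on neighbouring atoms of the other molecule.

From the structures one would expect B7 to hand H7 to C5 as a hydride and N1 to hand H1 to N9 as a proton. The forecaster reasoned that the boron-hydrogen bond was long and weak beside a nitrogen-hydrogen bond. It reasoned that growing bonding at C5 would put negative character on N9, and that this would pull H1 across. B7-H7 should therefore be further along than H1-N9 at the transition state. The forecaster expected B7-H7 to be clearly stretched there, and H1-N9 should still be fairly long. The forecaster reasoned that a free energy counted from two separate molecules would carry the cost of lost translational and rotational freedom.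

Now the optimised saddle point, which has a single imaginary frequency of 1032i cm-1. The four reacting bonds stand at 1.41 Å for H1-N9 and 1.47 Å for H7-C5 and 1.20 Å for H1-N1 and 1.37 Å for B7-H7 at the transition state.

The forecast of 1.45 Å for H1-N9 turned out 0.04 Å too long, which counts as a hit.

The forecast of 1.40 Å for B7-H7 turned out 0.03 Å too long, which counts as a hit.

For scale, the two breaking bonds start from H1-N1 at 1.04 Å at the reactant end of the path and B7-H7 at 1.23 Å. The two forming bonds finish as H1-N9 at 1.02 Å at the product end of the path and H7-C5 at 1.11 Å.

A convention for the next part: by bond order is meant the Wiberg bond order in the IAO basis, by charge the IAO charge, at B3LYP-D3(BJ)/def2-SVP.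

Take the hydrogen on its way between the two nitrogens: H1-N9 has covered 33% of the way to its product bond order at the transition state, and H1-N1 has covered 32% of the way to its product bond order. H1-N9 and H1-N1 are about equally far along at the transition state.

Then the hydrogen between boron and carbon: B7-H7 has covered 44% of the way to its product bond order at the transition state, and H7-C5 has covered 41% of the way to its product bond order. At the transition state, B7-H7 and H7-C5 are about equally far along.

The blind forecast that B7-H7 would be further along than H1-N9 at the transition state has the numbers leaning in its favour: the bond orders put B7-H7 ahead, though it does not lead by enough on every measure for a firm call.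

Over all four bonds, on average the four forming and breaking bonds stand at 37% of their change in bond order at the transition state, and the saddle point is early. The path has a single stage.

How high is it? One convention to fix here: the setting, unless another is named: free energy (low modes after Grimme, 1 M), ωB97M-V/def2-TZVP//B3LYP-D3(BJ)/def2-SVP, the gas phase, with a barrier measured from the separated molecules.

The climb comes out as a 23.7 kcal/mol barrier at ωB97M-V/def2-TZVP//B3LYP-D3(BJ)/def2-SVP in the gas phase, in free energy (low modes after Grimme, 1 M), above the separated molecules.

The blind forecast of 18.0 kcal/mol for the barrier in free energy (low modes after Grimme, 1 M) above the separated molecules at ωB97M-V/def2-TZVP//B3LYP-D3(BJ)/def2-SVP in the gas phase turned out 5.7 kcal/mol too low.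

The electronic picture at the lower level is worth keeping too, and there the calculation has a 3.0 kcal/mol barrier at B3LYP-D3(BJ)/def2-SVP in the gas phase, in electronic energy, above the separated molecules.

What does it cost to bend each partner into shape for the saddle point? The electronic distortion energy of partner A at B3LYP-D3(BJ)/def2-SVP in the gas phase, 24.8 kcal/mol, is larger than that of partner B, 15.4 kcal/mol. Opposite those costs stands an electronic interaction energy of -37.1 kcal/mol between the two distorted partners at the transition state at B3LYP-D3(BJ)/def2-SVP in the gas phase.

And where does the step end? It closes with a reaction energy of -28.8 kcal/mol at ωB97M-V/def2-TZVP//B3LYP-D3(BJ)/def2-SVP in the gas phase, in free energy (low modes after Grimme, 1 M), between the separate, relaxed molecules of the two sides.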